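The reacting atoms of `CC(=O)[C:8]#[N+:2][N-:5]C.CCC[C:1]#[N:9]>>CCC[c:1]1[n:5](C)[n:2][c:8](C(C)=O)[n:9]1` carry three groups: an acetyl group on C8, a methyl group on N5 and a propyl group on C1. The step drawn here, read from left to right, is a 1,3-dipolar cycloaddition of a nitrile imine to a nitrile.

What is each molecule on the left? `C[N-:5][N+:2]#[C:8]C(C)=O` is an open chain of three reacting atoms, C8, N2 and N5, with a triple bond between C8 and N2 and a single bond between N2 and N5. It is neutral overall, with a formal positive charge on N2 and a formal negative charge on N5. `CCC[C:1]#[N:9]` is an uncharged molecule whose cyano group holds a triple bond between C1 and N9.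

What stands on the right? `CCC[c:1]1[n:9][c:8](C(C)=O)[n:2][n:5]1C` is a single neutral molecule built on a ring of five atoms, running C1, N5, N2, C8, N9 and back to C1. Three of the ring atoms are nitrogen and two are carbon.

Which bonds are new, and which are gone? Two bonds form: C8-N9 and N5-C1. No bond breaks as drawn. The triple bond C8-N2 drops to a double bond, and the triple bond N9-C1 drops to a double bond. The formal charges on N2 and N5 are gone from the product side.

Both levels are run on one set of geometries, from B3LYP-D3(BJ)/def2-SVP; the comparison is of electronic energies in the gas phase; a reaction energy is the difference between the separate, relaxed molecules of the two sides. From B3LYP/def2-SVP to B3LYP-D3(BJ)/def2-SVP this step's reaction energy goes from -74.1 kcal/mol to -80.6 kcal/mol: a shift of -6.5 kcal/mol. Within the class, over 63 counted steps, the median shift is -6.2 kcal/mol, with eight of ten between -7.2 kcal/mol and -4.5 kcal/mol; this step, one of those counted, lies inside that span. For a further step of this class, the class's rule gives that step's reaction energy at B3LYP-D3(BJ)/def2-SVP as the one at B3LYP/def2-SVP less 6.2 kcal/mol, give or take 1.7 kcal/mol, as far as that span reaches from the median; the margin is on the shift between the two levels alone, not on how accurate either level is. This step by the rule: -74.1 kcal/mol less 6.2 kcal/mol comes to -80.3 kcal/mol, where B3LYP-D3(BJ)/def2-SVP gives -80.6 kcal/mol; the difference, 0.3 kcal/mol, is inside the margin.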